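The drawn reaction `C[C:7](=[CH2:2])[C:8](F)=[CH2:4].FC[CH:6]=[O:1]>>C[C:7]1=[C:8](F)[CH2:4][O:1][C@@H:6](CF)[CH2:2]1` puts a methyl group on C7, a fluorine on C8 and a fluoromethyl group on the carbonyl carbon C6, while C2 and C4 are methylene ends.

The step drawn here, read from left to right, is a hetero-Diels-Alder reaction of a diene with a heterodienophile.

Which bonds change? C2-C6 forms and C4-O1 forms. C2-C7 drops to a single bond, C8-C4 drops to a single bond, C6-O1 drops to a single bond, and C7-C8 rises to a double bond. The reacting atoms form a ring of six atoms in an exo transition state.

How high should the climb be? The forecaster reasoned that a carbonyl is a reluctant partner for a neutral diene because its pi bond is strong and polar. The fluoromethyl group should make C6 more electrophilic and should lower the barrier. The methyl group on C7 should help, and the fluorine on C8 should cost something.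

What should the step release? The forecaster reasoned that pi bonds are traded for sigma bonds and a new carbon-carbon pi bond. The strong carbonyl pi bond should leave less exothermicity than an all-carbon cycloaddition would give. The fluorine-bearing double bond of the product should add some stabilization. The forecaster expected a reaction running clearly downhill.

For the numbers that come next, energies are given in electronic energy at ωB97M-V/def2-TZVP//B3LYP-D3(BJ)/def2-SVP in the gas phase and a barrier is counted from the separated molecules, unless something else is named. The calculation arrives at a 25.6 kcal/mol barrier above the separated molecules, in electronic energy at ωB97M-V/def2-TZVP//B3LYP-D3(BJ)/def2-SVP in the gas phase. The blind forecast of 26.0 kcal/mol for the barrier in electronic energy above the separated molecules at ωB97M-V/def2-TZVP//B3LYP-D3(BJ)/def2-SVP in the gas phase turned out 0.4 kcal/mol too high, which counts as a hit.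

What do other levels make of the same structures? On the geometries optimised at B3LYP-D3(BJ)/def2-SVP, the saddle point's and those of the minima on both sides, the barrier in electronic energy above the separated molecules in the gas phase comes to 19.2 kcal/mol at B3LYP-D3(BJ)/def2-SVP, 18.3 kcal/mol at B3LYP-D3(BJ)/6-31G(d), 21.9 kcal/mol at M06-2X/6-31G(d), 25.8 kcal/mol at M06-2X/def2-TZVP and 25.6 kcal/mol at ωB97M-V/def2-TZVP. Take the geometry's own level as the yardstick. With B3LYP-D3(BJ)/def2-SVP as the reference, B3LYP-D3(BJ)/6-31G(d)//B3LYP-D3(BJ)/def2-SVP moves the barrier, counted from the separated molecules, by no more than 0.9 kcal/mol, in electronic energy in the gas phase: the two values count as about the same. With B3LYP-D3(BJ)/def2-SVP as the reference, M06-2X/6-31G(d)//B3LYP-D3(BJ)/def2-SVP gives a barrier, counted from the separated molecules, that is 2.7 kcal/mol higher, in electronic energy in the gas phase. With B3LYP-D3(BJ)/def2-SVP as the reference, M06-2X/def2-TZVP//B3LYP-D3(BJ)/def2-SVP gives a barrier, counted from the separated molecules, that is 6.6 kcal/mol higher, in electronic energy in the gas phase.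

What does a surrounding continuum do? Going from the gas phase to a conductor-like polarizable continuum model of acetonitrile at B3LYP-D3(BJ)/def2-SVP, in electronic energy, moves the barrier, counted from the separated molecules, by 0.5 kcal/mol: the two values count as about the same, and going from the gas phase to the SMD (solvation model based on density) continuum model of acetonitrile at B3LYP-D3(BJ)/def2-SVP, in electronic energy, moves the barrier, counted from the separated molecules, by 0.0 kcal/mol: the two values count as about the same. Going from the gas phase to a conductor-like polarizable continuum model of toluene at B3LYP-D3(BJ)/def2-SVP, in electronic energy, moves the barrier, counted from the separated molecules, by 0.3 kcal/mol: the two values count as about the same, and going from the gas phase to the SMD (solvation model based on density) continuum model of toluene at B3LYP-D3(BJ)/def2-SVP, in electronic energy, moves the barrier, counted from the separated molecules, by 0.1 kcal/mol: the two values count as about the same.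

Where does the step lead? The path closes with a reaction energy of -26.9 kcal/mol between the minima at the two ends of the path, in electronic energy at ωB97M-V/def2-TZVP//B3LYP-D3(BJ)/def2-SVP in the gas phase. Beside it stands a reaction energy of -25.8 kcal/mol between the minima at the two ends of the path, in electronic energy at B3LYP-D3(BJ)/def2-SVP in the gas phase. The two sides also show a reaction energy of -29.1 kcal/mol between the separate, relaxed molecules of the two sides, in electronic energy at ωB97M-V/def2-TZVP//B3LYP-D3(BJ)/def2-SVP in the gas phase. The blind forecast of -29.0 kcal/mol for the reaction energy in electronic energy between the separate, relaxed molecules of the two sides at ωB97M-V/def2-TZVP//B3LYP-D3(BJ)/def2-SVP in the gas phase turned out 0.1 kcal/mol too high, which counts as a hit.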